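`Br/[CH:3]=[CH:6]/[CH:9]=[CH2:2].O=C/[CH:7]=[CH:1]/Cl`

Start with the bonds, class. Two bonds are new: C2-C1 forms, and C3-C7 forms. Beside them, C2-C9 drops to a single bond, C6-C3 drops to a single bond, C1-C7 drops to a single bond, and C9-C6 rises to a double bond. The diene is `Br/[CH:3]=[CH:6]/[CH:9]=[CH2:2]`, with bromine on C3; its partner is `O=C/[CH:7]=[CH:1]/Cl`, with chlorine on C1 and the aldehyde group on C7. You can read off the drawings that C3 is linked through C6 and C9 to C2, and that C1 is joined to C7, so a ring closes, and you get `O=C[C@@H:7]1[C@H:3](Br)[CH:6]=[CH:9][CH2:2][C@H:1]1Cl`. At the saddle point the reacting atoms form a ring of six atoms, endo, with the diene s-cis.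

Now, how high is the barrier? And which number do you mean when you say that? You need a convention before any answer: energies are given in electronic energy at ωB97M-V/def2-TZVP//B3LYP-D3(BJ)/def2-SVP in the gas phase, unless something else is named, and a barrier is counted from the separated molecules.

On that footing the saddle point has a barrier of 17.2 kcal/mol in electronic energy above the separated molecules at ωB97M-V/def2-TZVP//B3LYP-D3(BJ)/def2-SVP in the gas phase. That is the bare figure.

What does the zero-point energy do to it? The vibrational analysis tells you that going from electronic energy to electronic energy with zero-point energy at B3LYP-D3(BJ)/def2-SVP in the gas phase raises the barrier, counted from the separated molecules, by 2.0 kcal/mol. You then quote a barrier of 19.1 kcal/mol in electronic energy with zero-point energy above the separated molecules at ωB97M-V/def2-TZVP//B3LYP-D3(BJ)/def2-SVP in the gas phase.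

And the enthalpy? Here going from electronic energy to enthalpy at B3LYP-D3(BJ)/def2-SVP in the gas phase moves the barrier, counted from the separated molecules, by 1.0 kcal/mol, which counts as about the same.

Next comes the free energy. The free energy of activation is the difference in free energy between the transition state and the starting point from which you count, at a stated temperature and standard state. What does this change of kind do? For this step, going from electronic energy to free energy (harmonic, 1 atm) at B3LYP-D3(BJ)/def2-SVP in the gas phase raises the barrier, counted from the separated molecules, by 15.4 kcal/mol. The same saddle point now carries a barrier of 32.6 kcal/mol in free energy (harmonic, 1 atm) above the separated molecules at ωB97M-V/def2-TZVP//B3LYP-D3(BJ)/def2-SVP in the gas phase.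

How are the low modes handled? With the other treatment you obtain a barrier of 33.2 kcal/mol in free energy (low modes after Grimme, 1 atm) above the separated molecules at ωB97M-V/def2-TZVP//B3LYP-D3(BJ)/def2-SVP in the gas phase.

What about the standard state? With the harmonic treatment, the calculation returns a barrier of 30.7 kcal/mol in free energy (harmonic, 1 M) above the separated molecules at ωB97M-V/def2-TZVP//B3LYP-D3(BJ)/def2-SVP in the gas phase. Change both choices, and you quote a barrier of 31.3 kcal/mol in free energy (low modes after Grimme, 1 M) above the separated molecules at ωB97M-V/def2-TZVP//B3LYP-D3(BJ)/def2-SVP in the gas phase.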